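`CO[CH2:6][C@H:7](C=O)[O:2][C:5](SC)=[S:9]`

A methoxy group sits on C6 and a formyl group on C7 in the reaction `CO[CH2:6][C@H:7](C=O)[O:2][C:5](SC)=[S:9]>>CO/[CH:6]=[CH:7]/C=O.CS[C:5](=[O:2])[SH:9]`. The step drawn here, read from left to right, is a Chugaev elimination. The reactant, `CO[CH2:6][C@H:7](C=O)[O:2][C:5](=[S:9])SC`, is the xanthate ester of an aldehyde. C7 is a stereocentre that carries the formyl group, one hydrogen and O2. Its neighbour C6 is a methylene carbon, and H6 is one of its two hydrogens. O2 links C7 to C5, the thiocarbonyl carbon, which also carries a methylthio group and holds S9 as its doubly bonded sulfur. Two molecules stand on the product side. The first, `CO/[CH:6]=[CH:7]/C=O`, is an aldehyde and an enol ether at once: the methoxy group on C6 and the formyl group on C7 are drawn trans across the C6-C7 double bond. The second, `CS[C:5](=[O:2])[SH:9]`, is a thiol in which C5 carries the methylthio group, a doubly bonded O2 and S9, which now bears the former H6. H6 passes from C6 to S9: the H6-C6 bond breaks and the H6-S9 bond forms. The C7-O2 bond breaks in the same step. C6-C7 rises to a double bond, O2-C5 rises to a double bond, and C5-S9 drops to a single bond. One set of geometries, optimised at B3LYP-D3(BJ)/def2-SVP, serves both levels; the energies are electronic, in the gas phase; by reaction energy is meant the difference between the separate, relaxed molecules of the two sides. The reaction energy of this step is -0.4 kcal/mol at B3LYP-D3(BJ)/def2-SVP, -1.6 kcal/mol at ωB97M-V/def2-TZVP: a shift of -1.2 kcal/mol. Within the class, over 224 counted steps, the median shift is -2.2 kcal/mol and eight of ten fall between -3.4 kcal/mol and -0.6 kcal/mol; this step, one of those counted, lies inside that span. For a further step of this class, take 2.2 kcal/mol off its reaction energy at B3LYP-D3(BJ)/def2-SVP to estimate the one at ωB97M-V/def2-TZVP; 1.6 kcal/mol is the margin, as far as that span reaches from the median; such a margin covers the move from one level to the other and says nothing of the error left at the second; a margin of more than half the median (1.6 kcal/mol on 2.2 kcal/mol) leaves the sign of the shift settled in eight cases of ten and its size open between -3.4 kcal/mol and -0.6 kcal/mol: what carries over is which way, not how far. For this step the rule yields -0.4 kcal/mol less 2.2 kcal/mol, that is -2.6 kcal/mol; at ωB97M-V/def2-TZVP the calculation gives -1.6 kcal/mol, 1.0 kcal/mol away, inside the margin; if the 2.2 kcal/mol is left out, the gap comes to 1.2 kcal/mol.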